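Which bonds have to be made and broken in `C/[N+:2]([O-:5])=[CH:3]/C#N.CN(C)[C:8]#[N:4]>>CN(C)[C:8]1=[N:4][C@@H:3](C#N)[N:2](C)[O:5]1`, and between which labelled atoms?

As drawn, from left to right, this step is a 1,3-dipolar cycloaddition of a nitrone to a cyano group. Two bonds form and no bond is broken outright: C3-N4 joins C3 of the first molecule to N4 of the second, and O5-C8 joins O5 of the first molecule to C8 of the second. Now each molecule in turn. The nitrone is an open chain in which N2 carries a methyl group and O5 and is double-bonded to C3. N2 bears the formal positive charge and O5 the formal negative one. C3 carries one hydrogen and a cyano group. In the second molecule, C8 is triple-bonded to N4 and single-bonded to the nitrogen of a dimethylamino group. C3-N2 drops to a single bond. N4-C8, triple on the left, is double on the right. The product is a neutral five-membered ring of O5, C8, N4, C3 and N2. C3 there holds four different substituents, and its configuration is drawn as defined.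

Barriers are told in electronic energy, at B3LYP-D3(BJ)/def2-SVP; each barrier stands above the separated molecules; the geometries are those optimised in the gas phase, and a solvent model enters by single-point energies on them. From the gas phase to a conductor-like polarizable continuum model of toluene this step's barrier goes from 10.1 kcal/mol to 13.9 kcal/mol, and the shift is +3.8 kcal/mol. With 56 steps of this class counted, the shifts centre on a median of +2.2 kcal/mol, with eight of ten inside +0.9 kcal/mol to +3.3 kcal/mol; this step, itself counted, lies above that span. Where a further step of this class comes in, to get the barrier in the conductor-like model of toluene, add 2.2 kcal/mol to the one in the gas phase; the margin that goes with the estimate is 1.3 kcal/mol (so far does the span reach from its median); the margin is as wide as the shift scatters in the class and says nothing of a model's accuracy; with 1.3 kcal/mol of margin on 2.2 kcal/mol, eight cases of ten share the sign of the shift, while its size runs from +0.9 kcal/mol to +3.3 kcal/mol. Taking this step as the case, 10.1 kcal/mol plus 2.2 kcal/mol is 12.3 kcal/mol; the barrier computed in the conductor-like model of toluene is 13.9 kcal/mol, and that leaves 1.6 kcal/mol, outside the margin; with nothing added the gap would be 3.8 kcal/mol.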